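How much of the new ring bond exists at the transition state? The step in question is `Fc1ccc([C:5]#[N+:4][CH-:6][C:8](C(F)(F)F)=[O:3])cc1>>Fc1ccc(-[c:5]2[o:3][c:8](C(F)(F)F)[cH:6][n:4]2)cc1`. The step drawn here, read from left to right, is a ring closure of a C-acyl nitrile ylide to an oxazole.

What can be read from the drawing alone? The open chain runs through C5, N4, C6, C8 and O3. C5 carries the fluorophenyl ring and is triple-bonded to N4, which bears a formal positive charge. C6 carries one hydrogen and the formal negative charge. C8 carries the trifluoromethyl group and is double-bonded to O3. The two ends of the chain are C5 and O3, and C5-O3 is the one new bond that forms. No bond is drawn as breaking. The product holds a five-membered ring, so the bonds along the chain have to be redrawn as well. That leaves three things to establish: how close the two ends are at the saddle point, how much bonding exists between them, and where the saddle point lies on the path.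

By bond order is meant the Wiberg bond order in the IAO basis, by charge the IAO charge, at B3LYP-D3(BJ)/def2-SVP.

Is the structure at the crest a genuine saddle point? The optimised geometry has a single imaginary frequency of 117i cm-1. How close are the ends there? The calculation finds a C5-O3 distance of 2.49 Å at the transition state, set against a C5-O3 distance of 1.36 Å at the product end of the path. A distance alone says nothing certain about bonding, so the bond order has to be consulted. The new contact carries a bond order of 0.17 for C5-O3 at the transition state, and C5-O3 has made 10% of its change in bond order.

What of the bonds along the chain? At the same point the computed structure has a bond order of 2.25 for C5-N4, a bond order of 1.29 for C6-C8 and a bond order of 1.58 for C8-O3.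

Does electron density pass from O3 to C5 as the ring closes? The charges have to be compared atom by atom. For the oxygen end, the calculation places -0.47 e on O3 at the reactant end of the path and -0.48 e on O3 at the transition state. The carbon end shows 0.19 e on C5 at the reactant end of the path and 0.24 e on C5 at the transition state.

Where, then, does the saddle point stand between reactant and product? This is an early transition state.

Only now can energies be asked for. Unless something else is named, barriers are counted from the minimum at the reactant end of the path and given in electronic energy, in the gas phase, at PBE0-D3(BJ)/def2-TZVP//B3LYP-D3(BJ)/def2-SVP.

How high is the crest? The climb comes out as a barrier of 1.5 kcal/mol at PBE0-D3(BJ)/def2-TZVP//B3LYP-D3(BJ)/def2-SVP in the gas phase, in electronic energy, above the minimum at the reactant end of the path.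

And where does the step end? The closed ring stands at a reaction energy of -44.2 kcal/mol at PBE0-D3(BJ)/def2-TZVP//B3LYP-D3(BJ)/def2-SVP in the gas phase, in electronic energy, between the minima at the two ends of the path.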